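Two bonds have to form in `C1CC1[N+:2](=[CH2:3])[O-:8].C1C[C:4](=[O:7])C1>>C1C[C:4]2(C1)[O:8][N:2](C1CC1)[CH2:3][O:7]2`: C3-O7 and O8-C4. Neither stands on the left of the drawing. C3-N2 drops to a single bond, and O7-C4 drops to a single bond.

Which ring do these changes close? Following the labels round gives C4, O8, N2, C3 and O7, a ring of five atoms in the product. C4 also remains a member of the four-membered carbon ring, so it becomes a spiro centre bearing two oxygen atoms. N2 keeps its cyclopropyl group, and the formal charges drawn on N2 and O8 are absent from the product. As drawn, from left to right, this step is a 1,3-dipolar cycloaddition of a nitrone to a carbonyl group.

That settles the connections. What remains open concerns energy. How high is the saddle point between the two ends? How much does the quoted figure depend on the method applied to the same structures? What does a surrounding solvent do to it? And where does the step end?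

A barrier needs a convention before it can carry a number. The level is ωB97M-V/def2-TZVP//B3LYP-D3(BJ)/def2-SVP in the gas phase and the energies are given in electronic energy, unless something else is named; a barrier is counted from the separated molecules. The climb to the saddle point comes out as a barrier of 9.8 kcal/mol in electronic energy above the separated molecules at ωB97M-V/def2-TZVP//B3LYP-D3(BJ)/def2-SVP in the gas phase.

Is that the only figure this saddle point can carry? Other methods can be applied to the very same structures, and each returns its own value: with the saddle point and the minima on both sides kept as optimised at B3LYP-D3(BJ)/def2-SVP, the barrier in electronic energy above the separated molecules in the gas phase comes to 8.8 kcal/mol at B3LYP-D3(BJ)/def2-SVP, 8.3 kcal/mol at B3LYP-D3(BJ)/6-31G(d), 10.8 kcal/mol at M06-2X/def2-TZVP, 13.7 kcal/mol at ωB97X-D/def2-TZVP and 9.8 kcal/mol at ωB97M-V/def2-TZVP.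

How far does each stand from the level that produced the geometries? Take that level as the reference. In electronic energy in the gas phase, the change from B3LYP-D3(BJ)/def2-SVP to B3LYP-D3(BJ)/6-31G(d)//B3LYP-D3(BJ)/def2-SVP moves the barrier, counted from the separated molecules, by 0.5 kcal/mol, which counts as about the same. Next, in electronic energy in the gas phase, the change from B3LYP-D3(BJ)/def2-SVP to M06-2X/def2-TZVP//B3LYP-D3(BJ)/def2-SVP raises the barrier, counted from the separated molecules, by 2.0 kcal/mol. The third comparison runs the same way: in electronic energy in the gas phase, the change from B3LYP-D3(BJ)/def2-SVP to ωB97X-D/def2-TZVP//B3LYP-D3(BJ)/def2-SVP raises the barrier, counted from the separated molecules, by 4.9 kcal/mol.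

What does a continuum around the molecules do to the same quantity? Two solvents appear in the calculation, each under two models. For the one, going from the gas phase to a conductor-like polarizable continuum model of toluene at B3LYP-D3(BJ)/def2-SVP, in electronic energy, raises the barrier, counted from the separated molecules, by 1.8 kcal/mol; going from the gas phase to the SMD (solvation model based on density) continuum model of toluene at B3LYP-D3(BJ)/def2-SVP, in electronic energy, raises the barrier, counted from the separated molecules, by 2.5 kcal/mol. For the other, going from the gas phase to a conductor-like polarizable continuum model of acetonitrile at B3LYP-D3(BJ)/def2-SVP, in electronic energy, raises the barrier, counted from the separated molecules, by 3.5 kcal/mol; going from the gas phase to the SMD (solvation model based on density) continuum model of acetonitrile at B3LYP-D3(BJ)/def2-SVP, in electronic energy, raises the barrier, counted from the separated molecules, by 3.2 kcal/mol.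

Where does the step lead, once the new ring is closed? The step has a reaction energy of -5.6 kcal/mol in electronic energy between the minima at the two ends of the path at B3LYP-D3(BJ)/def2-SVP in the gas phase. The calculation also finds a reaction energy of -11.9 kcal/mol in electronic energy between the minima at the two ends of the path at ωB97M-V/def2-TZVP//B3LYP-D3(BJ)/def2-SVP in the gas phase.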